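`C[Si:4](C)(C)[N:8]1C[C@H](C(F)F)[C:2]1=[O:3]`

Si4-O3 has to be made and Si4-N8 has to be broken in `C[Si:4](C)(C)[N:8]1C[C@H](C(F)F)[C:2]1=[O:3]>>C[Si:4](C)(C)[O:3][C:2]1=[N:8]C[C@@H]1C(F)F`. The step drawn here, read from left to right, is a 1,3-shift of a silyl group from nitrogen to oxygen.

What is the starting molecule? It is a four-membered lactam ring with a trimethylsilyl group on its nitrogen. N8 is bonded to Si4, to C2 and to a ring methylene carbon. C2 is the carbonyl carbon: it carries a double bond to O3 and single bonds to N8 and to the fourth ring atom, a methine carbon. That methine carbon bears one hydrogen and a difluoromethyl group, and its remaining ring bond goes to the methylene carbon.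

What sits at the atoms that take part? Si4 bears three methyl groups, and these stay on it from one side of the drawn reaction to the other. N8 and O3 are both bonded to C2, which places the old and the new partner of Si4 on one shared carbon.

What becomes of the bonds between N8, C2 and O3? As Si4-N8 breaks and Si4-O3 forms, N8-C2 rises to a double bond and C2-O3 drops to a single bond.

What is new in the product? The four-membered ring now holds a carbon-nitrogen double bond, and C2 bears a trimethylsilyloxy group through O3. N8 is left with its two ring bonds alone. The methine carbon keeps its hydrogen and its difluoromethyl group.

Geometries from B3LYP-D3(BJ)/def2-SVP; on them electronic energies in the gas phase, barriers from the reactant at its lowest located minimum. The barrier of this step: 39.2 kcal/mol at B3LYP/def2-SVP; 39.6 kcal/mol at B3LYP-D3(BJ)/def2-SVP; the move, +0.4 kcal/mol. The 92 steps of its class computed alike show +1.0 kcal/mol in the median for that change, eight of ten between +0.5 kcal/mol and +1.4 kcal/mol: this step lies under the lower end of that span. A next step of this class computed alike: its barrier at B3LYP/def2-SVP plus the class's median, give or take 0.5 kcal/mol, is what to expect at B3LYP-D3(BJ)/def2-SVP: it held in eight of ten or more of these steps. For this step the sum is 40.2 kcal/mol and the barrier at B3LYP-D3(BJ)/def2-SVP 39.6 kcal/mol: 0.6 kcal/mol apart, outside the allowance; with nothing added the two barriers lie 0.4 kcal/mol apart; this step is one of the 92 steps counted.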